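In `C[Si](C)(C)[C:9]1=[CH:3][CH:5]=[CH:4][C:1](C)(C)[S:8]1>>C[Si](C)(C)[C:9](/[CH:3]=[CH:5]\[CH:4]=[C:1](C)C)=[S:8]`, two methyl groups sit on C1 and a trimethylsilyl group sits on C9, and these two carbons are the ring neighbours of the sulfur S8. The step drawn here, read from left to right, is a six-electron ring opening of a 2H-thiopyran, in which the bond from sulfur to the saturated ring carbon breaks, to an open-chain thiocarbonyl compound with a cis middle double bond. The reactant is a six-membered ring of S8, C1, C4, C5, C3 and C9. C1 is its saturated carbon, C3, C4 and C5 each bear one hydrogen, and the two double bonds of the ring as drawn are C3-C9 and C4-C5. S8 carries two single bonds, to C1 and to C9. The bond that breaks is S8-C1. S8-C9 rises to a double bond. C1-C4 rises to a double bond as well. C3-C9 drops to a single bond, C4-C5 drops to a single bond, and C5-C3 rises to a double bond. The product is an open chain: S8 now ends it as a terminal sulfur on C9, which bears the trimethylsilyl group, and C1 ends it at the other side with its two methyl groups. In this class one molecule passes through the saddle point; its barriers here are measured from the reactant at its lowest located minimum, at B3LYP-D3(BJ)/def2-SVP, gas phase, on that level's own geometries and harmonic frequencies. A barrier with zero-point energy is the electronic barrier plus the change in the energy that vibrations retain at absolute zero. A correction of -1.2 kcal/mol leads from this step's barrier of 23.9 kcal/mol in electronic energy to 22.7 kcal/mol with zero-point energy. Four in five of 53 counted steps of the class show a correction from -1.5 kcal/mol to -1.2 kcal/mol, median -1.4 kcal/mol; this step's correction lies at the upper end of that range. Taking 1.4 kcal/mol off the electronic barrier of each of these steps gave the one with zero-point energy to within 0.2 kcal/mol in at least four cases in five: the margin to keep. On this step the rule predicts 22.5 kcal/mol, the calculation finds 22.7 kcal/mol, 0.2 kcal/mol away, inside the margin. With the geometries unchanged, a better level, ωB97M-V/def2-TZVP, gives this step an electronic barrier of 32.2 kcal/mol.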